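`N#C[C:2]1(C#N)[CH2:1][N:8]1c1cccc(Cl)c1`

The bonds on our board are C2-C1 and N8-C1, and we write the whole change out so that we can all read it: `N#C[C:2]1(C#N)[CH2:1][N:8]1c1cccc(Cl)c1>>N#C[C-:2](C#N)[N+:8](c1cccc(Cl)c1)=[CH2:1]`. C2-C1 breaks. N8-C1 rises to a double bond. C1 is the methylene carbon, C2 carries both cyano groups, and N8 carries the chlorine-bearing benzene ring. The reactant holds a three-membered ring, and the product has lost it. The product carries a formal negative charge on C2 and a formal positive charge on N8.

As drawn, from left to right, this step is a ring opening of an aziridine to an azomethine ylide.

Let us put our questions up. How high is the saddle point? From where do we count it? How far does the figure move when we keep the geometries and change the level? And what does a continuum medium do to it?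

We need a convention for every figure that follows, so let us fix it: unless something else is named, an energy here is an electronic energy at ωB97M-V/def2-TZVP on geometries from B3LYP-D3(BJ)/def2-SVP in the gas phase, and a barrier is counted from the reactant at its lowest located minimum. The step has a 32.8 kcal/mol barrier in electronic energy above the reactant at its lowest located minimum at ωB97M-V/def2-TZVP//B3LYP-D3(BJ)/def2-SVP in the gas phase.

Now the zero. We have one molecule here, so there are no separated partners to count from. Our other starting point is the minimum at the end of the path itself, and from there the calculation has a 32.8 kcal/mol barrier in electronic energy above the minimum at the reactant end of the path at ωB97M-V/def2-TZVP//B3LYP-D3(BJ)/def2-SVP in the gas phase.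

Next we leave the geometries alone and change the way we evaluate the energy. On the geometries optimised at B3LYP-D3(BJ)/def2-SVP, the saddle point's and those of the minima on both sides, the barrier in electronic energy above the reactant at its lowest located minimum in the gas phase comes to 24.7 kcal/mol at B3LYP-D3(BJ)/def2-SVP, 25.9 kcal/mol at B3LYP/6-31G(d), 25.3 kcal/mol at B3LYP-D3(BJ)/def2-TZVP, 29.2 kcal/mol at PBE0-D3(BJ)/def2-TZVP and 32.8 kcal/mol at ωB97M-V/def2-TZVP. Each of these can be held against the level of the geometries themselves. For the first comparison, set against B3LYP-D3(BJ)/def2-SVP, B3LYP/6-31G(d)//B3LYP-D3(BJ)/def2-SVP raises the barrier, counted from the reactant at its lowest located minimum, by 1.2 kcal/mol, both in electronic energy in the gas phase. For the second, set against B3LYP-D3(BJ)/def2-SVP, B3LYP-D3(BJ)/def2-TZVP//B3LYP-D3(BJ)/def2-SVP moves the barrier, counted from the reactant at its lowest located minimum, by 0.6 kcal/mol, which counts as about the same, both in electronic energy in the gas phase. For the third, set against B3LYP-D3(BJ)/def2-SVP, PBE0-D3(BJ)/def2-TZVP//B3LYP-D3(BJ)/def2-SVP raises the barrier, counted from the reactant at its lowest located minimum, by 4.5 kcal/mol, both in electronic energy in the gas phase.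

Last come the continuum media, four of them, two for each solvent. In the first pair, going from the gas phase to a conductor-like polarizable continuum model of acetonitrile at B3LYP-D3(BJ)/def2-SVP, in electronic energy, lowers the barrier, counted from the reactant at its lowest located minimum, by 2.0 kcal/mol. Still in that pair, going from the gas phase to the SMD (solvation model based on density) continuum model of acetonitrile at B3LYP-D3(BJ)/def2-SVP, in electronic energy, lowers the barrier, counted from the reactant at its lowest located minimum, by 1.8 kcal/mol. In the second pair, going from the gas phase to a conductor-like polarizable continuum model of toluene at B3LYP-D3(BJ)/def2-SVP, in electronic energy, moves the barrier, counted from the reactant at its lowest located minimum, by 0.9 kcal/mol, which counts as about the same. Still in that pair, going from the gas phase to the SMD (solvation model based on density) continuum model of toluene at B3LYP-D3(BJ)/def2-SVP, in electronic energy, lowers the barrier, counted from the reactant at its lowest located minimum, by 1.2 kcal/mol.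

That leaves the question of where the path ends. The step has a reaction energy of -0.6 kcal/mol in electronic energy between the minima at the two ends of the path at B3LYP-D3(BJ)/def2-SVP in the gas phase. It also has a reaction energy of 7.6 kcal/mol in electronic energy between the minima at the two ends of the path at ωB97M-V/def2-TZVP//B3LYP-D3(BJ)/def2-SVP in the gas phase.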